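Before any number is trusted, what do the structures themselves say? The reactant `O=C1[C@@H]2[CH2:9][C@:2]2([CH3:4])[O:8]1` carries two small rings that share an edge: a three-membered carbon ring and a four-membered lactone ring. C2 sits at their junction. It holds the methyl carbon C4, the ring oxygen O8 and the methylene carbon C9, and its remaining bond goes to the carbon next to the carbonyl group. The product `O=C1[C@H]([CH2:9][CH3:4])[C-:2]=[O+:8]1` keeps the lactone ring but has an ethyl group where the small carbon ring was.

Which bonds must change to get from one drawing to the other? C4-C2 breaks and C2-C9 breaks, while C4-C9 forms. C2 ends with a formal negative charge and O8 with a formal positive one, and C2-O8 rises to a double bond. At the saddle point C2, C4 and C9 make up a three-membered ring of reacting atoms, and the changing bond to O8 lies outside that ring.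

What has to be fixed before an energy means anything? The convention comes first: barriers are counted from the minimum at the reactant end of the path; unless something else is named they are given in electronic energy, in the gas phase, at B3LYP-D3(BJ)/def2-SVP. The saddle point and the minima on both sides were optimised at that level, and every other level is a single point on those geometries.

Two questions are open. What does the dispersion term do to this barrier? What does a change of level do to it?

On the dispersion question, at B3LYP-D3(BJ)/def2-SVP, in electronic energy, the D3(BJ) dispersion term moves the barrier, counted from the minimum at the reactant end of the path, by 0.3 kcal/mol, which counts as about the same.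

On the change of level, going from B3LYP-D3(BJ)/def2-SVP to M06-2X/def2-TZVP//B3LYP-D3(BJ)/def2-SVP, in electronic energy in the gas phase, lowers the barrier, counted from the minimum at the reactant end of the path, by 1.9 kcal/mol.

How high, then, is the barrier at each level in turn? For this methyl migration, the barrier in electronic energy above the minimum at the reactant end of the path in the gas phase, always with the saddle point and the minima on both sides as optimised at B3LYP-D3(BJ)/def2-SVP, comes to 93.1 kcal/mol at B3LYP-D3(BJ)/def2-SVP, 93.4 kcal/mol at B3LYP/def2-SVP and 91.3 kcal/mol at M06-2X/def2-TZVP.

And what separates the two ends of the path? The calculation yields a reaction energy of 40.1 kcal/mol in electronic energy between the minima at the two ends of the path at B3LYP-D3(BJ)/def2-SVP in the gas phase. Next one obtains a reaction energy of 40.7 kcal/mol in electronic energy between the minima at the two ends of the path at B3LYP/def2-SVP//B3LYP-D3(BJ)/def2-SVP in the gas phase. Then comes a reaction energy of 42.0 kcal/mol in electronic energy between the minima at the two ends of the path at M06-2X/def2-TZVP//B3LYP-D3(BJ)/def2-SVP in the gas phase.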